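`C=[C:8]1[O:9][C:3](=O)[C@:1]1(C)c1ccncc1`

A methyl group and a pyridine ring sit on C1, a methylene end on C8 and a carbonyl oxygen on C3 in the reaction as drawn: `C=[C:8]1[O:9][C:3](=O)[C@:1]1(C)c1ccncc1>>C=[C:8]=[O:9].C[C:1](c1ccncc1)=[C:3]=O`. The step drawn here, read from left to right, is a [2+2] cycloreversion of a 4-alkylidene beta-lactone to two ketenes.

The reactant is built on a four-membered ring with its atoms in the order C1, C3, O9, C8, closed by the bond from C8 back to C1. C1 is a quaternary stereocentre: its four bonds go to the methyl carbon, the pyridine ring, C3 and C8, and it carries no hydrogen. The pyridine ring is joined through the carbon opposite its nitrogen. C3 is the carbonyl carbon of the lactone, with a double bond to its oxygen outside the ring and single bonds to C1 and O9. O9 is the ring oxygen, bonded to C3 on one side and to C8 on the other. C8 is an alkene carbon, with a double bond to the methylene end, which bears two hydrogens, and single bonds to O9 and C1.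

Two ring bonds break, C1-C8 and C3-O9. They stand opposite each other in the ring, so the ring divides into two pairs of atoms: C1 with C3, and O9 with C8. C1-C3 rises to a double bond, and O9-C8 rises to a double bond. In `C=[C:8]=[O:9]`, the unsubstituted ketene, C8 bears the methylene end and O9 is the terminal oxygen. In `C[C:1](=[C:3]=O)c1ccncc1`, C1 bears the methyl group and the pyridine ring, and with three neighbours it is no longer a stereocentre.

Gas phase, electronic energies, barriers from the reactant at its lowest located minimum; the geometries come from B3LYP-D3(BJ)/def2-SVP. -4.1 kcal/mol: by so much this step's barrier moves from B3LYP-D3(BJ)/def2-SVP, 48.0 kcal/mol, to B3LYP-D3(BJ)/def2-TZVP, 43.9 kcal/mol. Eight of ten of the 42 steps of its class computed alike show a move between -4.5 kcal/mol and -3.4 kcal/mol, with a median of -4.1 kcal/mol: this step lies inside that span. Add the class's median to a barrier at B3LYP-D3(BJ)/def2-SVP: in eight of ten or more of these steps the sum lay within 0.7 kcal/mol of the barrier at B3LYP-D3(BJ)/def2-TZVP; on a next step of the class allow for as much. On this step itself 48.0 kcal/mol with the median added gives 43.9 kcal/mol, 0.0 kcal/mol from the 43.9 kcal/mol at B3LYP-D3(BJ)/def2-TZVP: within that allowance; without the median added the miss is 4.1 kcal/mol; this step is itself among the 42 steps counted.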